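`CC(C)/[CH:2]=[S+:8]/[O-:1].C[C:4](C=O)=[CH2:6]>>CC(C)[C@H:2]1[S:8][O:1][C@@:4](C)(C=O)[CH2:6]1`

`CC(C)/[CH:2]=[S+:8]/[O-:1].C[C:4](C(=O)C(F)(F)F)=[CH2:6]>>CC(C)[C@@H:2]1[S:8][O:1][C@:4](C)(C(=O)C(F)(F)F)[CH2:6]1`

Taken from left to right as drawn, the one reaction is a 1,3-dipolar cycloaddition of a sulfine (a thiocarbonyl oxide) to an alkene and so is the other.

One group separates the two reactions: the formyl member, drawn at the top, carries a formyl group on C4, and the trifluoroacetyl member carries a trifluoroacetyl group on that atom. The left-hand side of each reaction holds two separate molecules. One is the sulfine, common to both members, with an isopropyl group on C2, a double bond C2-S8, a formal positive charge on S8 and a formal negative charge on O1. The other is an alkene with the double bond C6-C4, where C6 is a terminal methylene carbon and C4 bears a methyl group beside the varied group. The right-hand side of each reaction holds one molecule, built on a ring of five atoms: C2, S8, O1, C4 and C6. Two bonds are new on this side, C2-C6 and O1-C4. The double bonds of the left-hand side are gone: C2-S8 drops to a single bond, and so does C6-C4. The formal charges on S8 and O1 are gone as well. The varied group stands directly on C4, an atom whose bonds change, on both sides: on an alkene carbon on the left and on a ring carbon bonded to O1 and C6 on the right. Its carbonyl carbon is the atom next to C4, and the three fluorine atoms of the trifluoroacetyl group lie further off, on the carbon beyond it.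

One definition serves both members: right-hand side less left-hand side, taken between the separate, relaxed molecules of the two sides; a difference of 1.0 kcal/mol or less is too close to call; above that, the lower reaction energy is the more negative or less positive one; reactants and products keep their gas-phase structures, and the solvent model is applied to these in a single-point calculation; the reaction energies compared are electronic ones, from the single level B3LYP-D3(BJ)/def2-SVP. For the reaction energy in the gas phase the calculation returns -42.4 kcal/mol for the formyl member and -43.4 kcal/mol for the trifluoroacetyl member: a difference of 1.0 kcal/mol, too close to call. The formyl member has a reaction energy of -40.1 kcal/mol in a conductor-like polarizable continuum model of toluene, the trifluoroacetyl member one of -41.4 kcal/mol: the trifluoroacetyl member is lower in reaction energy by 1.3 kcal/mol. The difference, the trifluoroacetyl member's reaction energy less the formyl member's, is what a formal exchange would cost or give: the trifluoroacetyl member's reaction forwards together with the formyl member's backwards. Putting the conductor-like model of toluene in place of the gas phase shifts the formyl member's reaction energy by +2.3 kcal/mol and the trifluoroacetyl member's by +2.0 kcal/mol: the difference goes from -1.0 kcal/mol to -1.3 kcal/mol, a change of 0.3 kcal/mol. For 480 pairs from 376 reactions of the class, a reaction energy shifts by 1.8 kcal/mol in the median, a difference by 0.3 kcal/mol (sizes only); eight in ten differences change by 0.5 kcal/mol at most; a lower member is named in the gas phase in 374 pairs; in the conductor-like model of toluene that member stays lower in 364, gives way in none, and the call is too close in 10; this pair was itself counted. On a further pair from this class, no correction is applied: the difference in the gas phase is taken over in the conductor-like model of toluene, and eight times out of ten that misses by 0.5 kcal/mol or less; the ranking is kept in 364 of 374 ranked pairs; the 0.3 kcal/mol of a difference compares with 1.8 kcal/mol for a reaction energy on its own: at least double; the counts compare one setting with the other and give no verdict on the continuum model. This pair: a change of 0.3 kcal/mol in the difference, within the 0.5 kcal/mol that covers eight pairs in ten; the call is too close in the gas phase; in the conductor-like model of toluene the lower reaction energy belongs to the trifluoroacetyl member.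

How often such an estimate holds was counted on some computed cases of the class; for further cases it may hold less often.

The def2-SVP basis is too small for the bonds of oxidised sulfur. With the geometries unchanged, a better level, ωB97M-V/def2-TZVP, gives gas-phase reaction energies of -34.5 kcal/mol for the formyl member and -34.0 kcal/mol for the trifluoroacetyl member. In toluene, by the same solvent shifts as above, they become -32.2 kcal/mol for the formyl member and -32.0 kcal/mol for the trifluoroacetyl member, so there the two reaction energies are too close to rank.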